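`O=[C:2]=[C:6](Cl)Cl.CC(C)(C(=O)C(F)(F)F)[C:8]#[CH:9]>>CC(C)(C(=O)C(F)(F)F)[C:8]1=[CH:9][C:6](Cl)(Cl)[C:2]1=O`

`O=[C:2]=[C:6](Cl)Cl.CC(C)(c1ccoc1)[C:8]#[CH:9]>>CC(C)(c1ccoc1)[C:8]1=[CH:9][C:6](Cl)(Cl)[C:2]1=O`

The pair shown is made of two reactions of a single class: each time, from left to right as drawn, a [2+2] cycloaddition of a ketene with an alkyne to a cyclobutenone.

One group separates the two drawings: the trifluoroacetyl member carries a trifluoroacetyl group, a carbonyl bearing a trifluoromethyl group, where the 3-furyl member carries a 3-furyl ring, a five-membered ring with one oxygen in it. On the left-hand side of each reaction stand two molecules. The first is the same ketene in both: C2 holds the oxygen and is double-bonded to C6, and C6 holds two chlorines. The second is a terminal alkyne, with a hydrogen on C9 and a triple bond between C8 and C9; C8 is joined to a carbon that carries two methyl groups and the changed group. On the right-hand side of each reaction stands one molecule, a cyclobutenone with a four-membered ring. Reading round that ring gives C2, C6, C9, C8. Two bonds form, the same two in both members: C6-C9 and C2-C8. Nothing is lost outright, but C6-C2 drops to a single bond, and C8-C9, triple on the left, is a double bond on the right. The changed group is on none of these atoms. It is joined to the carbon with the two methyl groups, and that carbon is next to C8 on both sides of the arrow: on the left C8 is an alkyne carbon, on the right a ring carbon.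

Lower means more negative or less positive, and a lower member is named only where the two differ by more than 1.0 kcal/mol; either member's reaction energy is a difference between the separate, relaxed molecules of the two sides: right-hand side less left-hand side; only the kind of energy changes; level and medium stay B3LYP-D3(BJ)/def2-SVP and the gas phase; neither kind of energy has structures of its own: structures and harmonic frequencies are those of B3LYP-D3(BJ)/def2-SVP; the zero-point-corrected energy of a molecule is its electronic energy together with what its harmonic vibrations hold at absolute zero.

Taken in electronic energy, the reaction energy is -58.3 kcal/mol in the trifluoroacetyl member's case and -60.5 kcal/mol in the 3-furyl member's; the 3-furyl member's reaction energy is the lower of the two, by 2.2 kcal/mol.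

The reaction energies in the zero-point-corrected energy are -54.9 kcal/mol (the trifluoroacetyl member) and -56.9 kcal/mol (the 3-furyl member): a difference of 2.0 kcal/mol, and the 3-furyl member lies lower.

The difference, the 3-furyl member's reaction energy less the trifluoroacetyl member's, is what a formal exchange would cost or give: the 3-furyl member's reaction forwards together with the trifluoroacetyl member's backwards.

The shifts from electronic energy to the zero-point-corrected energy are +3.4 kcal/mol (the trifluoroacetyl member) and +3.6 kcal/mol (the 3-furyl member); the difference was -2.2 kcal/mol and becomes -2.0 kcal/mol: a change of 0.2 kcal/mol.

In this class, where 83 pairs of 74 reactions are counted, this change of the kind of energy shifts a reaction energy by 4.0 kcal/mol and the difference within a pair by 0.2 kcal/mol, median sizes; in eight pairs out of ten the difference changes by at most 0.4 kcal/mol; ranking is possible in electronic energy for 77 pairs: in the zero-point-corrected energy the ranking comes out the same in 74, opposite in none, too close to call in 3; this pair was itself counted for the class.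

If a pair is a new one of this class, no correction is applied: the difference in electronic energy is taken over in the zero-point-corrected energy, and eight times out of ten that misses by 0.4 kcal/mol or less; the lower member stays the lower in 74 of 77 pairs that can be ranked; a difference changes by 0.2 kcal/mol in the median, a reaction energy on its own shifts by 4.0 kcal/mol: at least twice as much; the 0.4 kcal/mol reflects how the differences scatter, not how accurate the harmonic treatment is.

Carried over unchanged, this pair's difference would be off by 0.2 kcal/mol, within the 0.4 kcal/mol allowed; the 3-furyl member stays the lower member, in electronic energy and in the zero-point-corrected energy.

How often such an estimate holds was counted on some computed cases of the class; for further cases it may hold less often.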